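The question: which bonds change in `FC(F)(F)O[C@@H:9]([CH:5]=[CH2:8])[O:7][C:6]#[N:3]>>FC(F)(F)O/[CH:9]=[CH:5]/[CH2:8][N:3]=[C:6]=[O:7]`, and what barrier does this step have? In the reactant `[CH2:8]=[CH:5][C@@H:9]([O:7][C:6]#[N:3])OC(F)(F)F`, C9 is a stereocentre carrying four different groups: one hydrogen, the oxygen of a trifluoromethoxy group, O7 of the cyanate group, and C5 of a vinyl group. C5 bears one hydrogen and is double-bonded to C8, a methylene end. O7 links C9 to C6, and C6 is triple-bonded to N3, which bears nothing else. As drawn, from left to right, this step is a [3,3]-sigmatropic rearrangement of an allylic cyanate or thiocyanate to an isocyanate or isothiocyanate.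

The reacting atoms make up a chain of six in the reactant: N3, C6, O7, C9, C5, C8. N3 and C8 stand at its two ends and are not bonded to each other, while O7-C9 is the single bond at its centre. At the saddle point these atoms form a ring of six atoms. One bond forms, N3-C8, and one breaks, O7-C9. C6-O7 rises to a double bond, and so does C9-C5. C5-C8 drops to a single bond, and N3-C6, triple as drawn in the reactant, is a double bond in the product. The product `[O:7]=[C:6]=[N:3][CH2:8]/[CH:5]=[CH:9]/OC(F)(F)F` is an isocyanate: N3 now bears C8, and C6 carries double bonds to N3 and O7. C8 is a methylene group between N3 and C5. C9 keeps its hydrogen and the trifluoromethoxy oxygen, is a stereocentre no more, and its new double bond to C5 is drawn trans.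

Both barriers are electronic energies in the gas phase, counted from the reactant at its lowest located minimum, on geometries from B3LYP-D3(BJ)/def2-SVP. Between B3LYP-D3(BJ)/def2-SVP and ωB97M-V/def2-TZVP this step's barrier moves by +5.1 kcal/mol: from 12.3 kcal/mol to 17.4 kcal/mol. That move has a median of +5.1 kcal/mol in its class (165 steps computed alike) and runs from +4.1 kcal/mol to +6.9 kcal/mol in eight of ten: this step lies inside that span. In eight of ten or more of these steps the class's median, added to the barrier at B3LYP-D3(BJ)/def2-SVP, gave the barrier at ωB97M-V/def2-TZVP to within 1.8 kcal/mol: on a next step of the class computed alike allow for that much. Tried on this step: 17.4 kcal/mol expected, 17.4 kcal/mol found at ωB97M-V/def2-TZVP: off by 0.0 kcal/mol, inside the allowance.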